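`N#C/[CH:5]=[CH:3]/[CH:4]=[CH2:1].c1coc([C:9](c2ccco2)=[S:6])c1`

Two bonds have to be made, C1-C9 and C5-S6, in the step drawn as `N#C/[CH:5]=[CH:3]/[CH:4]=[CH2:1].c1coc([C:9](c2ccco2)=[S:6])c1>>N#C[C@@H:5]1[CH:3]=[CH:4][CH2:1][C:9](c2ccco2)(c2ccco2)[S:6]1`. No bond comes apart outright: C9-S6 drops to a single bond, C1-C4 drops to a single bond and C3-C5 drops to a single bond, while C4-C3 rises to a double bond. As drawn, from left to right, this step is a hetero-Diels-Alder reaction of a diene with a thiocarbonyl compound.

Reading it as someone who makes molecules, I look at the ends of the chain. C1 is the methylene end, and it has to reach C9, the carbon carrying both furan rings. At the other end, C5 carries the cyano group, and it has to pick up the sulfur S6. The product ring is made up of six atoms: C5, C3, C4, C1, C9 and S6.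

How high is the barrier to getting both new bonds on? How much energy does the step give back? And what does this same saddle point cost at other levels?

The saddle point and the minima on both sides were optimised at B3LYP-D3(BJ)/def2-SVP, and every other level here is a single point on those structures. The setting, unless another is named: electronic energy, B3LYP-D3(BJ)/def2-SVP, the gas phase, with a barrier measured from the separated molecules. Here the calculation finds a barrier that comes to 12.1 kcal/mol in electronic energy above the separated molecules at B3LYP-D3(BJ)/def2-SVP in the gas phase. The step as a whole comes to a -22.2 kcal/mol reaction energy in electronic energy between the separate, relaxed molecules of the two sides at B3LYP-D3(BJ)/def2-SVP in the gas phase.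

Keep the same functional and change the basis set. The first swap brings a barrier that comes to 14.0 kcal/mol in electronic energy above the separated molecules at B3LYP-D3(BJ)/6-31G(d)//B3LYP-D3(BJ)/def2-SVP in the gas phase. From B3LYP-D3(BJ)/def2-SVP to B3LYP-D3(BJ)/6-31G(d)//B3LYP-D3(BJ)/def2-SVP the barrier, counted from the separated molecules, rises by 1.9 kcal/mol; both barriers are in electronic energy in the gas phase. For the overall step, the same swap brings a -19.5 kcal/mol reaction energy in electronic energy between the separate, relaxed molecules of the two sides at B3LYP-D3(BJ)/6-31G(d)//B3LYP-D3(BJ)/def2-SVP in the gas phase.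

The second swap of basis set brings a barrier that comes to 15.7 kcal/mol in electronic energy above the separated molecules at B3LYP-D3(BJ)/def2-TZVP//B3LYP-D3(BJ)/def2-SVP in the gas phase. From B3LYP-D3(BJ)/def2-SVP to B3LYP-D3(BJ)/def2-TZVP//B3LYP-D3(BJ)/def2-SVP the barrier, counted from the separated molecules, rises by 3.6 kcal/mol; both barriers are in electronic energy in the gas phase. The overall step now stands at a -16.2 kcal/mol reaction energy in electronic energy between the separate, relaxed molecules of the two sides at B3LYP-D3(BJ)/def2-TZVP//B3LYP-D3(BJ)/def2-SVP in the gas phase.

The last level of this family leaves off the dispersion term. That level brings a barrier that comes to 27.3 kcal/mol in electronic energy above the separated molecules at B3LYP/6-31G(d)//B3LYP-D3(BJ)/def2-SVP in the gas phase. From B3LYP-D3(BJ)/def2-SVP to B3LYP/6-31G(d)//B3LYP-D3(BJ)/def2-SVP the barrier, counted from the separated molecules, rises by 15.2 kcal/mol; both barriers are in electronic energy in the gas phase. Its figure for the overall step is a -5.7 kcal/mol reaction energy in electronic energy between the separate, relaxed molecules of the two sides at B3LYP/6-31G(d)//B3LYP-D3(BJ)/def2-SVP in the gas phase.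

Two further functionals are left to try on these structures. The first of them brings a barrier that comes to 9.1 kcal/mol in electronic energy above the separated molecules at PBE0-D3(BJ)/def2-SVP//B3LYP-D3(BJ)/def2-SVP in the gas phase. From B3LYP-D3(BJ)/def2-SVP to PBE0-D3(BJ)/def2-SVP//B3LYP-D3(BJ)/def2-SVP the barrier, counted from the separated molecules, falls by 3.0 kcal/mol; both barriers are in electronic energy in the gas phase. Its figure for the overall step is a -31.6 kcal/mol reaction energy in electronic energy between the separate, relaxed molecules of the two sides at PBE0-D3(BJ)/def2-SVP//B3LYP-D3(BJ)/def2-SVP in the gas phase.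

The other one comes with a different basis set as well, and it brings a barrier that comes to 18.7 kcal/mol in electronic energy above the separated molecules at ωB97X-D/def2-TZVP//B3LYP-D3(BJ)/def2-SVP in the gas phase. The overall step there stands at a -25.4 kcal/mol reaction energy in electronic energy between the separate, relaxed molecules of the two sides at ωB97X-D/def2-TZVP//B3LYP-D3(BJ)/def2-SVP in the gas phase. From B3LYP-D3(BJ)/def2-SVP to ωB97X-D/def2-TZVP//B3LYP-D3(BJ)/def2-SVP the barrier, counted from the separated molecules, rises by 6.6 kcal/mol; both barriers are in electronic energy in the gas phase.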